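`CC[C@H:9](COC(C)=O)[C:3](=O)[N:2]=[N+:5]=[N-:6]`

Start at the carbonyl carbon C3, the centre of the action in this drawing. It carries its oxygen, the azide chain through N2, and the stereocentre C9. C9 bears a hydrogen, an ethyl group and a methylene that leads through an oxygen to an acetate ester. The azide chain runs N2, N5, N6, with a formal plus charge on N5 and a formal minus charge on N6, and the molecule as a whole is neutral. No ring appears anywhere in the drawing. The reaction as drawn is `CC[C@H:9](COC(C)=O)[C:3](=O)[N:2]=[N+:5]=[N-:6]>>CC[C@H:9](COC(C)=O)[N:2]=[C:3]=O.[N:5]#[N:6]`. As drawn, from left to right, this step is a Curtius rearrangement.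

On the left stands a single molecule, the acyl azide. On the right stand two, the isocyanate `CC[C@H:9](COC(C)=O)[N:2]=[C:3]=O` and dinitrogen `[N:5]#[N:6]`. Two bonds break: C9-C3, which ties the stereocentre to the carbonyl carbon, and N2-N5, which holds the azide chain together. One new bond forms, C9-N2, between the stereocentre and the nitrogen that was attached to the carbonyl carbon. In the same step C3-N2 rises to a double bond and N5-N6 rises to a triple bond. C9 now bears N2 where it bore C3, and C3 has just two neighbours, N2 and its oxygen, with a double bond to each. N5 and N6 leave as a neutral molecule, with the formal charges gone. The hydrogen, the ethyl group and the side chain with its ester stay on C9, and C9 is drawn as a stereocentre on both sides.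

Electronic energies in the gas phase, barriers from the reactant at its lowest located minimum; both levels on geometries from B3LYP-D3(BJ)/def2-SVP. At B3LYP-D3(BJ)/def2-SVP this step's barrier is 35.2 kcal/mol, at B3LYP-D3(BJ)/def2-TZVP 29.4 kcal/mol: a move by -5.8 kcal/mol. Of its class 203 steps are computed alike: for them that move has a median of -5.7 kcal/mol, and eight of ten lie between -6.8 kcal/mol and -5.2 kcal/mol: this step lies inside that span. A next step of this class computed alike: its barrier at B3LYP-D3(BJ)/def2-SVP plus the class's median, give or take 1.1 kcal/mol, is what to expect at B3LYP-D3(BJ)/def2-TZVP: it held in eight of ten or more of these steps. This step's own sum, 29.5 kcal/mol, misses its barrier at B3LYP-D3(BJ)/def2-TZVP by 0.1 kcal/mol: within the allowance.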